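`C[N+:3](=[CH2:2])[CH2-:8].Fc1cccc(C[C:1]#[CH:4])c1`

Take five atoms and keep your eye on them: C2, N3 and C8 in one partner, C1 and C4 in the other. The bonds you will follow today run among these atoms. Here is the reaction, drawn for the 3-fluorophenyl member: `C[N+:3](=[CH2:2])[CH2-:8].Fc1cccc(C[C:1]#[CH:4])c1>>C[N:3]1[CH2:2][CH:4]=[C:1](Cc2cccc(F)c2)[CH2:8]1`. One partner is `[CH2:2]=[N+:3]([CH2-:8])C`, with its three atoms running C2, N3, C8. The other is `[CH:4]#[C:1]Cc1cccc(F)c1`, with the triple bond between C1 and C4. What has to happen? C2-C4 forms and C8-C1 forms, so a five-membered ring closes with N3 in it. C2-N3 drops to a single bond, and C1-C4 drops to a double bond.

Now the change. The other member carries a pentafluorophenyl group where this one carries a 3-fluorophenyl group, and its alkyne partner is `[CH:4]#[C:1]Cc1c(F)c(F)c(F)c(F)c1F`. Nothing else differs. Where does the change sit? Walk out from C1, which takes on the new bond C8-C1. Next to C1 stands a methylene group, and that methylene group holds the phenyl ring. So the fluorines sit further off, beyond an atom that forms no new bond itself.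

That leaves you with some open questions. Does a change out there reach the barrier? Do the new bonds stand at the same distances in the two transition states? Where does each reaction end?

Start with the barrier. What follows is electronic energy at ωB97M-V/def2-TZVP on geometries from B3LYP-D3(BJ)/def2-SVP in the gas phase, with each barrier counted from the complex of the two partners, wherever nothing else is named. Set the two members side by side: from the pentafluorophenyl member to the 3-fluorophenyl member the barrier in electronic energy above the complex of the two partners at ωB97M-V/def2-TZVP//B3LYP-D3(BJ)/def2-SVP in the gas phase goes up by 1.6 kcal/mol, from 2.7 kcal/mol to 4.3 kcal/mol.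

Now go to the transition state of each member, one bond at a time. The group hangs on the chain at C1. The bond to ask about next is C8-C1. How long is it? C8-C1 at the transition state of the pentafluorophenyl member, 2.56 Å, is longer than that bond at the transition state of the 3-fluorophenyl member, 2.51 Å. And C2-C4, at the other end of the old triple bond? C2-C4 at the transition state of the pentafluorophenyl member, 2.58 Å, is longer than that bond at the transition state of the 3-fluorophenyl member, 2.53 Å.

Lengths alone leave progress open. The charges are IAO charges and the bond orders are of Wiberg's kind, in the IAO basis, at B3LYP-D3(BJ)/def2-SVP. How evenly do the two new bonds come on inside each member? At the transition state of the pentafluorophenyl member, C2-C4 and C8-C1 are about equally far along, and C2-C4 and C8-C1 are about equally far along at the transition state of the 3-fluorophenyl member. Where along the path does the saddle point fall? The transition state is early in both members. What about the four carbons that take on the new bonds? The two members are about the same in the charge on C2, the charge on C8, the charge on C4 and the charge on C1, all at the transition state.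

Now walk to the far end of the path. Where does each reaction end? The reaction energy in electronic energy between the minima at the two ends of the path at ωB97M-V/def2-TZVP//B3LYP-D3(BJ)/def2-SVP in the gas phase for the 3-fluorophenyl member, -82.1 kcal/mol, is higher than that for the pentafluorophenyl member, -85.2 kcal/mol.

One pair of barriers remains for you to set beside the ones you have seen. The pentafluorophenyl member has a 1.7 kcal/mol barrier in electronic energy above the complex of the two partners at B3LYP-D3(BJ)/def2-SVP in the gas phase for the pentafluorophenyl member. The 3-fluorophenyl member has a 3.1 kcal/mol barrier in electronic energy above the complex of the two partners at B3LYP-D3(BJ)/def2-SVP in the gas phase for the 3-fluorophenyl member.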